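On seeing `NNC(=O)CNC=O`, the forecaster thought of a swap between two amide linkages inside one molecule. The drawn reaction is `N[NH:2][C:3](=O)C[NH:5][CH:6]=O>>O=[C:3]1C[NH:5]1.N[NH:2][CH:6]=O`. N2 gives up its bond to the carbonyl carbon C3 and picks up the formyl carbon C6. N5 gives up C6 and bonds to C3. Only one methylene carbon sits between C3 and N5, so the product `O=[C:3]1C[NH:5]1` is a three-membered ring, and the formyl group ends up in `N[NH:2][CH:6]=O`. No helper molecule is drawn, and the reacting atoms N2, C3, N5 and C6 form a ring of four atoms at the transition state.

The forecaster reasoned that such an exchange should be very costly. It argued that both amide units would be disturbed at once and that two sigma bonds would have to give way in the same step. It also thought that each nitrogen lone pair would have to approach its carbonyl carbon from an unfavourable direction. The forecaster judged that the terminal amino group on N2 might help that nitrogen a little, but it expected no real relief from it. The forecaster assumed that making the small lactam ring would cost energy, and it inferred that the transition state should therefore look like the products. On the geometry, it expected the new ring bond between N5 and C3 to be far along, and it expected the bond between N2 and C3 to be strongly stretched. It guessed that the closing ring bond would be somewhat shorter than the one being lost.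

Now to the optimised saddle point, starting with the geometry of the four-membered array. It is a true saddle point with a single imaginary frequency of 349i cm-1. The ring-closing contact comes out as N5-C3 at 1.56 Å at the transition state, on its way to N5-C3 at 1.33 Å at the product end of the path. For this distance, the blind forecast of 1.85 Å for N5-C3 at the transition state came out 0.29 Å too long. The hydrazide bond that must go starts as N2-C3 at 1.36 Å at the reactant end of the path, and the saddle point has N2-C3 at 1.66 Å at the transition state. The forecast of 1.98 Å for N2-C3 came out 0.32 Å too long. The other two bonds of the array complete the geometry: the structure shows N2-C6 at 1.57 Å and N5-C6 at 1.94 Å. Among the two bonds being given up, N5-C6 at the transition state, 1.94 Å, is longer than N2-C3, 1.66 Å. The motion along the imaginary mode can be split over the four bonds, and there N5-C6 makes up 66% of the stretching of the four forming and breaking bonds in the imaginary mode.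

The next question is what this array costs in energy. As a convention for what comes next, the level is B3LYP-D3(BJ)/def2-SVP in the gas phase and the energies are given in electronic energy, unless something else is named; a barrier is counted from the minimum at the reactant end of the path. The climb from the open-chain hydrazide amounts to a 77.3 kcal/mol barrier in electronic energy above the minimum at the reactant end of the path at B3LYP-D3(BJ)/def2-SVP in the gas phase. On that height, the blind forecast of 70.0 kcal/mol for the barrier in electronic energy above the minimum at the reactant end of the path at B3LYP-D3(BJ)/def2-SVP in the gas phase came out 7.3 kcal/mol too low. The two products lie at a 40.6 kcal/mol reaction energy in electronic energy between the minima at the two ends of the path at B3LYP-D3(BJ)/def2-SVP in the gas phase.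

What remains is how far the bonding has moved at the top. For this bookkeeping, the bond orders are of Wiberg's kind, in the IAO basis and the charges are IAO charges. Of the two new bonds, at the transition state, N2-C6 and N5-C3 are about equally far along. Of the two old ones, N5-C6 is further along than N2-C3 at the transition state. Over the whole array, the four forming and breaking bonds have made 58% of their change in bond order on average at the transition state, and the calculation assigns a synchronicity of 0.93 at the transition state. Regarding where the saddle point sits between the two ends, the blind forecast that the transition state would be late does not hold: the transition state is central.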